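Bonds to make and break in `COC[C:7]#[CH:9].C[S:1][OH:3]>>COC/[CH:7]=[CH:9]/[S@@:1](C)=[O:3]`: H3 passes from oxygen to carbon, with O3-H3 breaking and C7-H3 forming, and in the same step C9-S1 forms. The carbon partner is a terminal alkyne. C9 is its end carbon and carries one hydrogen; C7 is the inner carbon of the triple bond and carries a methylene group, whose other neighbour is the oxygen of a methoxy group. The sulfur partner is methanesulfenic acid: S1 carries a methyl group and a single bond to O3, and O3 carries H3. What is new in the product, a vinyl sulfoxide, starts at the carbons: C7 and C9 are now joined by a double bond, drawn in the (E) form, with the former H3 on C7 and S1 on C9. S1 now has a double bond to O3 and is drawn as a stereogenic centre.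

The numbers of 43 reactions of our own computing, each, as drawn, a syn addition of a sulfenic acid to an alkyne over five centres, giving the vinyl sulfoxide, stand together on a card (a summary in numbers, counted over reactions of one class) of this reaction's class; all of them pair a terminal alkyne with methanesulfenic acid or another sulfenic acid; of each the card counts the path that forms the new stereogenic double bond in the (E) form. What changes across the card's reactions: the group on the triple bond and the group on the sulfur of a sulfenic acid; apart from that they are drawn alike. Energies are electronic energies at ωB97M-V/def2-TZVP//B3LYP-D3(BJ)/def2-SVP in the gas phase; a barrier counts from the separated molecules. From 9.9 kcal/mol to 17.8 kcal/mol run the middle eight tenths of the card's barriers; the median of all is 14.5 kcal/mol. The card checks itself: one member is left out and estimated by the median of the rest, and so each in turn; the mean miss is 2.6 kcal/mol, and for 42% of the members the estimate comes within two kcal/mol. Made without this reaction, the estimate is 14.6 kcal/mol. This reaction's barrier from the calculation itself is 12.9 kcal/mol. That lies inside the span of the card's middle eight tenths. By 1.7 kcal/mol the estimate is too high: a miss smaller than the card's mean error, 2.6 kcal/mol. At the saddle point, for C7-H3 eight of ten of the card's reactions have 1.41 Å to 1.57 Å, the card estimates 1.49 Å, and the calculation gives 1.50 Å; for C9-S1 eight of ten of the card's reactions have 2.28 Å to 2.38 Å, the card estimates 2.33 Å, and the calculation gives 2.32 Å; for O3-H3 eight of ten of the card's reactions have 1.09 Å to 1.19 Å, the card estimates 1.14 Å, and the calculation gives 1.13 Å.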